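Let us put the two structures on the board and begin where the forecaster began. The forecaster thought at once of a hydrogen moving across a chain of five carbons inside a ring. We draw the reactant `C[Si](C)(C)[C:8]1=[CH:5][CH:1]=[CH:3]C[CH2:4]1` on the left and the product `C[Si](C)(C)[C:8]1=[CH:4]C[CH2:3][CH:1]=[CH:5]1` on the right. The ring has six carbons as drawn, and the trimethylsilyl group stands on C8 on both sides. H4 starts on C4, the saturated carbon next to C8. It ends on C3, the other end of the diene. So H4-C4 breaks and H4-C3 forms. Around the chain, C4-C8 rises to a double bond and C8-C5 drops to a single bond. Likewise C5-C1 rises to a double bond and C1-C3 drops to a single bond. That is all that anyone can read off the drawing.

Now the reasoning that went on from there. The forecaster reasoned that both sides carry the silyl group on a ring double bond of the same kind, so that the step should cost or give next to nothing. From that balance it expected a transition state midway along the path, with the hydrogen shared almost evenly between its two carbons. The forecaster argued that the ring already keeps the carbons where the transfer needs them, so that no conformational price would be due. The forecaster judged that the bond from carbon to hydrogen would still have to stretch a good deal, and that the barrier should be that of the parent ring as it remembered it. The silyl group, in the forecaster's view, could help the delocalised transition state slightly, and it expected no change of mechanism from it. For the two distances to H4 the forecaster guessed almost equal values. The breaking bond should be the marginally shorter of the two, the forecaster thought, because the silyl end would carry a developing charge slightly better.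

We turn to the geometry. H4 sets out from C4, and the optimised path has an H4-C4 distance of 1.11 Å at the reactant end of the path. At the saddle point we ask where H4 stands with respect to its new partner, and the optimised structure has an H4-C3 distance of 1.51 Å at the transition state. The forecast of 1.42 Å for H4-C3 is 0.09 Å shorter than the calculated value and counts as a hit. Then the old partner, for which we read an H4-C4 distance of 1.52 Å. On this second distance, the forecast of 1.40 Å for H4-C4 is 0.12 Å shorter than the calculated value and counts as a hit.

Distances are one way to look at the hydrogen; how much bonding it has on each side is another. A word on definitions before we go on: the charges are IAO charges and the bond orders are of Wiberg's kind, in the IAO basis, at B3LYP-D3(BJ)/def2-SVP. For the hydrogen itself the analysis gives a bond order of 0.44 for H4-C3 at the transition state and a bond order of 0.43 for H4-C4. The carbon chain is next. On the side of the silyl group we find a bond order of 1.38 for C4-C8 and a bond order of 1.42 for C8-C5. On the remaining side of the chain stand a bond order of 1.45 for C5-C1 and a bond order of 1.39 for C1-C3. As for the course of the path, along the path the bonds change in one stage, and along the path H4-C4 and H4-C3 change together. The measure of how evenly all six bonds move comes out as a synchronicity of 0.94 at the transition state. How far along the way does the saddle point lie? The two forming and breaking bonds have made 50% of their change in bond order on average at the transition state. The blind forecast that the transition state would be central holds: the transition state is central.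

What remains on the board is the height of the climb. The convention comes before any energy: the level is ωB97M-V/def2-TZVP//B3LYP-D3(BJ)/def2-SVP in the gas phase and the energies are given in electronic energy, unless something else is named; a barrier is counted from the reactant at its lowest located minimum. Between the two ends of the step the computation leaves a 0.6 kcal/mol reaction energy in electronic energy between the separate, relaxed molecules of the two sides at ωB97M-V/def2-TZVP//B3LYP-D3(BJ)/def2-SVP in the gas phase. For the saddle point itself we write down a barrier in electronic energy above the reactant at its lowest located minimum at ωB97M-V/def2-TZVP//B3LYP-D3(BJ)/def2-SVP in the gas phase that comes to 44.5 kcal/mol. Set against that number, the blind forecast of 35.5 kcal/mol for the barrier in electronic energy above the reactant at its lowest located minimum at ωB97M-V/def2-TZVP//B3LYP-D3(BJ)/def2-SVP in the gas phase lies 9.0 kcal/mol under the calculated value.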